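Groups sit on three of the reacting atoms in `C[N-:6][N+:5]#[C:8]C(F)(F)F.N#CC[CH:4]=[CH2:9]>>C[N:6]1[N:5]=[C:8](C(F)(F)F)[C@H:4](CC#N)[CH2:9]1`: a methyl group on N6, a trifluoromethyl group on C8 and a cyanomethyl group on C4. The step drawn here, read from left to right, is a 1,3-dipolar cycloaddition of a nitrile imine to an alkene.

What is each molecule as drawn? The nitrile imine `C[N-:6][N+:5]#[C:8]C(F)(F)F` has a chain of three reacting atoms: N6, N5 and C8. N6 carries the formal negative charge and the methyl group. N5, in the middle, carries the formal positive charge and no group of its own. C8 is triply bonded to N5 and carries the trifluoromethyl group. The alkene `[CH2:9]=[CH:4]CC#N` has its double bond between C4 and C9. C9 is a methylene end with two hydrogens. C4 bears one hydrogen and the cyanomethyl group, whose methylene carbon links C4 to the cyano group. Neither the cyano group nor the trifluoromethyl group has a bond on the list of changes.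

Which bonds are new? The two ends of the chain each find one alkene carbon: C8-C4 forms at the carbon end, and N6-C9 forms at the nitrogen end. At the saddle point the reacting atoms form a ring of five atoms.

Which bonds give up order as drawn? C8-N5 drops to a double bond, and C4-C9 drops to a single bond. The link between N5 and N6 is drawn as a single bond on both sides.

What is new in the product `C[N:6]1[CH2:9][C@@H:4](CC#N)[C:8](C(F)(F)F)=[N:5]1`? It holds a five-membered ring of N6, N5, C8, C4 and C9, with the double bond between C8 and N5, and it carries no formal charges. C4, which keeps its hydrogen and the cyanomethyl group, is now a stereocentre as drawn, and C9 is a ring methylene bonded to N6.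

Geometries from B3LYP-D3(BJ)/def2-SVP; on them electronic energies in the gas phase, barriers from the separated molecules. At B3LYP-D3(BJ)/def2-SVP this step's barrier is 2.4 kcal/mol, at B3LYP-D3(BJ)/def2-TZVP 6.2 kcal/mol: a move by +3.8 kcal/mol. Eight of ten of the 173 steps of its class computed alike show a move between +2.1 kcal/mol and +3.9 kcal/mol, with a median of +2.6 kcal/mol: this step lies inside that span. For a next step of this class computed alike: add the class's median to the barrier at B3LYP-D3(BJ)/def2-SVP and allow for 1.3 kcal/mol: in eight of ten or more of these steps the sum lay that near the barrier at B3LYP-D3(BJ)/def2-TZVP. For this step too the sum came within the allowance: 5.0 kcal/mol, 1.2 kcal/mol from its barrier at B3LYP-D3(BJ)/def2-TZVP; with nothing added the two barriers lie 3.8 kcal/mol apart; this step is one of the 173 steps counted.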